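How high is the barrier of this step, and from where should I count it?

Start with what the drawing puts on the reacting atoms: `Br[C:5]([CH:4]=[CH2:1])=[CH2:7].C/[N:2]=[CH:9]/c1cccc(C#N)c1>>C[N:2]1[CH2:7][C:5](Br)=[CH:4][CH2:1][C@@H:9]1c1cccc(C#N)c1`. The bromine sits on C5, and C5 is joined to the methylene end C7 and to C4. C4 carries the other methylene end, C1. On the second molecule, N2 carries a methyl group, and C9 carries a hydrogen and a benzene ring with a cyano group in the meta position.

Two bonds form, C1-C9 and C7-N2. C4-C5 rises to a double bond, while C1-C4, C5-C7 and C9-N2 each drop to a single bond. The product holds a six-membered ring of N2, C7, C5, C4, C1 and C9.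

The step drawn here, read from left to right, is a hetero-Diels-Alder reaction of a diene with a heterodienophile.

Before any calculation, what might one guess? The forecaster reasoned that uncatalysed neutral partners should react slowly. It thought the diene would also pay for adopting its s-cis conformation. The forecaster expected the meta cyano group to help somewhat by lowering the accepting orbital. The barrier should then stand above that of an all-carbon pair. For the energy of the whole step, the forecaster reasoned that new sigma bonds and a new alkene would replace the pi bonds. It expected a clearly exothermic step with some of the gain lost to the conjugation at C9.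

Now for the numbers. The setting, unless another is named: electronic energy, ωB97M-V/def2-TZVP//B3LYP-D3(BJ)/def2-SVP, the gas phase, with a barrier measured from the separated molecules. The calculation gives the step a barrier of 22.0 kcal/mol at ωB97M-V/def2-TZVP//B3LYP-D3(BJ)/def2-SVP in the gas phase, in electronic energy, above the separated molecules. The blind forecast of 27.0 kcal/mol for the barrier in electronic energy above the separated molecules at ωB97M-V/def2-TZVP//B3LYP-D3(BJ)/def2-SVP in the gas phase proved 5.0 kcal/mol too high.

Your second question concerns the zero. The two partners can also meet in a complex, and that minimum is another place to start. Move the zero there and the same saddle point carries a barrier of 24.6 kcal/mol at ωB97M-V/def2-TZVP//B3LYP-D3(BJ)/def2-SVP in the gas phase, in electronic energy, above the complex of the two partners. Counted from the complex of the two partners the barrier in electronic energy at B3LYP-D3(BJ)/def2-SVP in the gas phase is 4.0 kcal/mol higher than counted from the separated molecules. The depth of the complex is no sharp number here: in a double-zeta basis close partners borrow each other's basis functions, and that lowers both the complex and the transition state by a few kcal/mol against the separated molecules.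

Next, hold the structures fixed and change only the method. Keeping the structures of the saddle point and of the minima on both sides as B3LYP-D3(BJ)/def2-SVP gave them, the barrier in electronic energy above the separated molecules in the gas phase is 14.4 kcal/mol at B3LYP-D3(BJ)/def2-SVP, 25.7 kcal/mol at B3LYP/6-31G(d), 14.7 kcal/mol at B3LYP-D3(BJ)/6-31G(d), 20.5 kcal/mol at M06-2X/def2-TZVP and 22.0 kcal/mol at ωB97M-V/def2-TZVP. Three comparisons with the first of those values are worth spelling out. In the first, going from B3LYP-D3(BJ)/def2-SVP to B3LYP/6-31G(d)//B3LYP-D3(BJ)/def2-SVP, in electronic energy in the gas phase, raises the barrier, counted from the separated molecules, by 11.3 kcal/mol. In the second, going from B3LYP-D3(BJ)/def2-SVP to B3LYP-D3(BJ)/6-31G(d)//B3LYP-D3(BJ)/def2-SVP, in electronic energy in the gas phase, moves the barrier, counted from the separated molecules, by 0.3 kcal/mol: the two values count as about the same. In the third, going from B3LYP-D3(BJ)/def2-SVP to M06-2X/def2-TZVP//B3LYP-D3(BJ)/def2-SVP, in electronic energy in the gas phase, raises the barrier, counted from the separated molecules, by 6.1 kcal/mol.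

Where does the step lead? The path ends with a reaction energy of -25.4 kcal/mol at ωB97M-V/def2-TZVP//B3LYP-D3(BJ)/def2-SVP in the gas phase, in electronic energy, between the minima at the two ends of the path. The same two minima also carry a reaction energy of -23.4 kcal/mol at B3LYP-D3(BJ)/def2-SVP in the gas phase, in electronic energy, between the minima at the two ends of the path. The step also shows a reaction energy of -33.3 kcal/mol at ωB97M-V/def2-TZVP//B3LYP-D3(BJ)/def2-SVP in the gas phase, in electronic energy, between the separate, relaxed molecules of the two sides. The blind forecast of -22.0 kcal/mol for the reaction energy in electronic energy between the separate, relaxed molecules of the two sides at ωB97M-V/def2-TZVP//B3LYP-D3(BJ)/def2-SVP in the gas phase proved 11.3 kcal/mol too high.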